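Start with what the drawing alone can vouch for. The reaction as drawn is `C[C:5]#[N+:1][CH2-:8].O=[N+]([O-])c1ccc([C:2]#[CH:6])cc1>>C[C:5]1=[N:1][CH2:8][CH:6]=[C:2]1c1ccc([N+](=O)[O-])cc1`. In `[CH2-:8][N+:1]#[C:5]C`, C5 carries a methyl group and is triple-bonded to N1, which bears a formal plus charge. N1 is also bonded to C8, a methylene end with a formal minus charge. In `[CH:6]#[C:2]c1ccc([N+](=O)[O-])cc1`, C2 carries a benzene ring with a nitro group in the para position, and C6, the terminal alkyne carbon, carries one hydrogen. As drawn, from left to right, this step is a 1,3-dipolar cycloaddition of a nitrile ylide to an alkyne.

Two bonds form: C5-C2 and C8-C6. The pairing is fixed by the labels: the methyl-bearing carbon meets the ring-bearing carbon, and the methylene end meets the terminal carbon. The drawn product holds a five-membered ring. In it C6 and C2 are joined by a double bond, C5-N1 has dropped from a triple to a double bond, C5 keeps its methyl group, C2 keeps its benzene ring, and the formal charges on N1 and C8 are gone.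

A drawing carries structures; energies and bond orders have to come from the calculation. What follows is electronic energy at B3LYP-D3(BJ)/def2-SVP in the gas phase, with each barrier counted from the complex of the two partners, wherever nothing else is named. The bond orders are of Wiberg's kind, in the IAO basis and the charges are IAO charges.

Take C5 and C2, then C8 and C6: how far apart do they stand on the climb, and how high is the energy there? At 26% of the stretch of the path in which the bonds change, the electronic energy at B3LYP-D3(BJ)/def2-SVP in the gas phase is 6.7 kcal/mol above the complex of the two partners, with C5-C2 at 2.59 Å (bond order 0.12), C8-C6 at 2.44 Å (0.22). Where does the transition state lie? 27% of the stretch of the path in which the bonds change lies before the transition state. How far have the two forming bonds come there? At the transition state the two forming bonds stand, on average, at 17% of their change in bond order; under 40% counts as early and over 60% as late, so it is early; the per cent of the stretch measures something else, the place on the way. And how high is the climb to it? The calculation finds a barrier of 6.7 kcal/mol at B3LYP-D3(BJ)/def2-SVP in the gas phase, in electronic energy, above the complex of the two partners. Beside it stands a barrier of 9.3 kcal/mol at ωB97M-V/def2-TZVP//B3LYP-D3(BJ)/def2-SVP in the gas phase, in electronic energy, above the complex of the two partners. The path runs in one stage.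

Do C5-C2 and C8-C6 change as a pair, or one after the other? Along the path C5-C2 lags behind C8-C6. By what stage of the stretch has each of them made half of its change? C8-C6 has made half of its change by 45% of the stretch of the path in which the bonds change, and C5-C2 has made half of its change by 64% of that stretch.

And what do C5-C2 and C8-C6 look like at the close of that stretch? At 100% of the stretch of the path in which the bonds change, the electronic energy at B3LYP-D3(BJ)/def2-SVP in the gas phase is 71.8 kcal/mol below the complex of the two partners, with C5-C2 at 1.63 Å (bond order 0.97), C8-C6 at 1.52 Å (1.01). At 100% of that stretch the path is not yet at its end: the energy there lies 15.3 kcal/mol above the minimum at the product end of the path. Across the step the calculation gives a -87.1 kcal/mol reaction energy at B3LYP-D3(BJ)/def2-SVP in the gas phase, in electronic energy, between the minima at the two ends of the path.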